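Which bonds change in the step `CC(C)O[C:8]([CH-:1][N+:2]#[C:3]C)=[C:7](C)[CH3:6]>>CC(C)O/[C:8](=[CH:1]/[N:2]=[CH:3]/C)[C:7](C)=[CH2:6]`, and what barrier does the calculation give for it? The bond H6-C3 has to form and the bond H6-C6 has to break. The step drawn here, read from left to right, is a [1,6] shift of hydrogen from a methyl group, cis to the dipole on the far carbon of the vinyl group, to the nitrile carbon of a C-vinyl nitrile ylide, giving a 2-azatriene.

The reactant is an open chain. C1 carries a formal negative charge and one hydrogen. N2 carries a formal positive charge and is triple-bonded to C3, which bears a methyl group. C1 is joined to C8, which bears an isopropoxy group and is double-bonded to C7. C7 bears a methyl group as well as C6, the carbon that holds H6. The chain of C6, C7, C8, C1 and N2 links the carbon that gives up H6 to the carbon that takes it. C6-C7 rises to a double bond, C8-C1 rises to a double bond, and C7-C8 drops to a single bond. In the neutral product, C6 is a methylene end, and C3 bears the former H6 and its methyl group and is double-bonded to N2.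

The geometries come from B3LYP-D3(BJ)/def2-SVP; the barriers, electronic energies in the gas phase, count from the reactant at its lowest located minimum. At B3LYP-D3(BJ)/def2-SVP this step's barrier is 13.6 kcal/mol, at ωB97M-V/def2-TZVP 17.2 kcal/mol: a move by +3.6 kcal/mol. The class's own record, 166 steps computed alike: a median move of +2.8 kcal/mol, eight of ten from +2.0 kcal/mol to +3.6 kcal/mol: this step lies at the upper edge of that span. For a next step computed alike, put the ωB97M-V/def2-TZVP barrier at the B3LYP-D3(BJ)/def2-SVP barrier plus the class's median, allowance 0.8 kcal/mol: eight of ten or more of the steps counted came within the allowance. The bare distance between this step's two barriers is 3.6 kcal/mol; counting the median in, the sum is 16.4 kcal/mol, the distance 0.8 kcal/mol: within the allowance. The 166 steps counted do not include this step.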